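`CC[C:8]#[N+:2][O-:9].C[C:3](C(F)(F)F)=[CH2:7]`

Notes to self on this step. The dipole carries an ethyl group on C8, and C8 is triple-bonded to N2, which holds O9. The alkene has a methyl group and a trifluoromethyl group on C3, and C7 is a bare methylene end. Formal charges sit on the dipole: plus on N2, minus on O9.

The reaction as drawn is `CC[C:8]#[N+:2][O-:9].C[C:3](C(F)(F)F)=[CH2:7]>>CC[C:8]1=[N:2][O:9][CH2:7][C@:3]1(C)C(F)(F)F`. As drawn, from left to right, this step is a 1,3-dipolar cycloaddition of a nitrile oxide to an alkene. Two bonds form, C8-C3 and O9-C7, while C8-N2 drops to a double bond and C3-C7 drops to a single bond. The product ring has five members: C8, N2, O9, C7 and C3. In that ring C3 carries four carbon substituents.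

From these structures the forecaster reasoned that the trifluoromethyl group would lower the alkene orbital energies and help the interaction with the nitrile oxide. The methyl group on C3 should cost something at the forming C8-C3 bond. The forecaster expected a barrier somewhat above that of a plain monosubstituted alkene. The forecaster judged that two new sigma bonds and a five-membered ring would outweigh the lost carbon-carbon pi bond and the weak pi system of the dipole. The quaternary centre at C3 should temper that gain only slightly.

Now to the energies. Unless something else is named, an energy here is an electronic energy at ωB97M-V/def2-TZVP on geometries from B3LYP-D3(BJ)/def2-SVP in the gas phase and a barrier is counted from the separated molecules. The saddle point of this step lies at a barrier of 14.2 kcal/mol above the separated molecules, in electronic energy at ωB97M-V/def2-TZVP//B3LYP-D3(BJ)/def2-SVP in the gas phase. On that climb, the blind forecast of 13.0 kcal/mol for the barrier in electronic energy above the separated molecules at ωB97M-V/def2-TZVP//B3LYP-D3(BJ)/def2-SVP in the gas phase lies 1.2 kcal/mol under the calculated value and counts as a hit.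

Switching on zero-point energy, the saddle point comes out with a barrier of 15.0 kcal/mol above the separated molecules, in electronic energy with zero-point energy at ωB97M-V/def2-TZVP//B3LYP-D3(BJ)/def2-SVP in the gas phase. In enthalpy terms the step has a barrier of 14.4 kcal/mol above the separated molecules, in enthalpy at ωB97M-V/def2-TZVP//B3LYP-D3(BJ)/def2-SVP in the gas phase. At B3LYP-D3(BJ)/def2-SVP in the gas phase, enthalpy in place of electronic energy moves the barrier, counted from the separated molecules, by 0.2 kcal/mol: the two values count as about the same. Free energy is the next kind, and here the step shows a barrier of 28.0 kcal/mol above the separated molecules, in free energy (harmonic, 1 atm) at ωB97M-V/def2-TZVP//B3LYP-D3(BJ)/def2-SVP in the gas phase. At B3LYP-D3(BJ)/def2-SVP in the gas phase, free energy (harmonic, 1 atm) in place of electronic energy raises the barrier, counted from the separated molecules, by 13.8 kcal/mol.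

The treatment of low modes after Grimme gives each vibration an entropy between that of a harmonic oscillator and that of a free rotor, closer to the rotor the softer the vibration, while zero-point energy and enthalpy stay harmonic. With those low modes the step shows a barrier of 28.5 kcal/mol above the separated molecules, in free energy (low modes after Grimme, 1 atm) at ωB97M-V/def2-TZVP//B3LYP-D3(BJ)/def2-SVP in the gas phase. Switching the standard state, the harmonic treatment yields a barrier of 26.1 kcal/mol above the separated molecules, in free energy (harmonic, 1 M) at ωB97M-V/def2-TZVP//B3LYP-D3(BJ)/def2-SVP in the gas phase. That standard state with Grimme's low modes yields a barrier of 26.6 kcal/mol above the separated molecules, in free energy (low modes after Grimme, 1 M) at ωB97M-V/def2-TZVP//B3LYP-D3(BJ)/def2-SVP in the gas phase.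

Where does the step lead? The step delivers a reaction energy of -33.5 kcal/mol between the minima at the two ends of the path, in electronic energy at B3LYP-D3(BJ)/def2-SVP in the gas phase. The calculation also has a reaction energy of -41.4 kcal/mol between the minima at the two ends of the path, in electronic energy at ωB97M-V/def2-TZVP//B3LYP-D3(BJ)/def2-SVP in the gas phase. It likewise holds a reaction energy of -47.6 kcal/mol between the separate, relaxed molecules of the two sides, in electronic energy at ωB97M-V/def2-TZVP//B3LYP-D3(BJ)/def2-SVP in the gas phase. The blind forecast of -45.0 kcal/mol for the reaction energy in electronic energy between the separate, relaxed molecules of the two sides at ωB97M-V/def2-TZVP//B3LYP-D3(BJ)/def2-SVP in the gas phase lies 2.6 kcal/mol over the calculated value.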